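The bonds to account for in `O=[C:5]=[C:8](Cl)Cl.FC(F)C[C:1]#[CH:4]>>O=[C:5]1[C:8](Cl)(Cl)[CH:4]=[C:1]1CC(F)F` are C8-C4 and C5-C1: both are new, and each joins one molecule to the other. Nothing is broken outright. C8-C5, a double bond in the molecule carrying the two chlorines, drops to a single bond. C1-C4 is drawn triple on the left and double on the right. The product as drawn holds a four-membered ring. The step drawn here, read from left to right, is a [2+2] cycloaddition of a ketene with an alkyne to a cyclobutenone.

A sceptic wants three things settled before trusting any figure for this step. How high is the barrier? From what starting point is it counted? Does the figure stay put when the level of theory changes?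

The terms of the count come now: unless something else is named, an energy here is an electronic energy at ωB97M-V/def2-TZVP on geometries from B3LYP-D3(BJ)/def2-SVP in the gas phase and a barrier is counted from the separated molecules. On those terms, the climb to the saddle point comes out as a 20.1 kcal/mol barrier at ωB97M-V/def2-TZVP//B3LYP-D3(BJ)/def2-SVP in the gas phase, in electronic energy, above the separated molecules.

Yet two molecules offer two possible zeros: the separated pair, and the complex that they form. What happens to the figure if the count starts at that complex? The same saddle point then shows a 24.2 kcal/mol barrier at ωB97M-V/def2-TZVP//B3LYP-D3(BJ)/def2-SVP in the gas phase, in electronic energy, above the complex of the two partners. How far apart do the two zeros lie at the level of the geometries? Counted from the complex of the two partners the barrier in electronic energy at B3LYP-D3(BJ)/def2-SVP in the gas phase is 7.0 kcal/mol higher than counted from the separated molecules. One caution: in a basis of this size each partner borrows the other's basis functions once the two are close, which lowers the complex and the transition state by a few kcal/mol against the separated molecules (basis-set superposition).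

That caution belongs to those two zeros alone. The remaining question concerns the method: with the structures held fixed, what does each level report? One set of structures, the saddle point and the minima on both sides as optimised at B3LYP-D3(BJ)/def2-SVP, gives a barrier in electronic energy above the separated molecules in the gas phase of 13.1 kcal/mol at B3LYP-D3(BJ)/def2-SVP, 18.1 kcal/mol at B3LYP/6-31G(d), 12.8 kcal/mol at PBE0-D3(BJ)/def2-TZVP, 18.4 kcal/mol at ωB97X-D/6-311+G(d,p) and 20.1 kcal/mol at ωB97M-V/def2-TZVP.

A list of values still leaves each shift to be stated against the level of the geometries. Taking the levels in that order, in electronic energy in the gas phase, the change from B3LYP-D3(BJ)/def2-SVP to B3LYP/6-31G(d)//B3LYP-D3(BJ)/def2-SVP raises the barrier, counted from the separated molecules, by 5.0 kcal/mol. Next, in electronic energy in the gas phase, the change from B3LYP-D3(BJ)/def2-SVP to PBE0-D3(BJ)/def2-TZVP//B3LYP-D3(BJ)/def2-SVP moves the barrier, counted from the separated molecules, by 0.3 kcal/mol: the two values count as about the same. Last, in electronic energy in the gas phase, the change from B3LYP-D3(BJ)/def2-SVP to ωB97X-D/6-311+G(d,p)//B3LYP-D3(BJ)/def2-SVP raises the barrier, counted from the separated molecules, by 5.3 kcal/mol.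

One question is left: where does the step lead? The path ends with a -50.9 kcal/mol reaction energy at ωB97M-V/def2-TZVP//B3LYP-D3(BJ)/def2-SVP in the gas phase, in electronic energy, between the minima at the two ends of the path. The geometry's own level gives a -50.5 kcal/mol reaction energy at B3LYP-D3(BJ)/def2-SVP in the gas phase, in electronic energy, between the minima at the two ends of the path.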